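`COC[C:5]1=[CH:9][C:6](=O)[C@H:1]1[Si](C)(C)C>>COC/[C:5]([CH:9]=[C:6]=O)=[CH:1]/[Si](C)(C)C`

`C[Si](C)(C)[C@H:1]1[C:6](=O)[CH:9]=[C:5]1c1ccoc1>>C[Si](C)(C)/[CH:1]=[C:5](/c1ccoc1)[CH:9]=[C:6]=O`

The pair shown is made of two reactions of a single class: from left to right as drawn, an electrocyclic ring opening of a cyclobutenone to a vinylketene each time.

The single change between the two structures is the group on C5: a methoxymethyl group in the methoxymethyl member, a 3-furyl group in the 3-furyl member. On the left-hand side of each reaction stands a four-membered ring with a ketone carbonyl and one ring double bond. Its ring atoms are C1, C6, C9 and C5, in that order: C1 carries a hydrogen and the trimethylsilyl group, C6 is the carbonyl carbon, C9 carries a hydrogen, and C5 carries the varied group. On the right-hand side of each reaction stands an open chain of the same four carbons, with the trimethylsilyl group on the C1 end and the ketene oxygen on the C6 end. The same bonds change in both members. C6-C1 breaks, so the ring is gone. C6-C9 rises to a double bond, and C6 is now the central carbon of the ketene. C5-C1 rises to a double bond. C9-C5 drops to a single bond. The varied group sits directly on C5 on both sides, an atom whose bonds change. It is attached through its methylene carbon in the methoxymethyl member and through a ring carbon in the 3-furyl member.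

The structures of reactants and products were optimised once, at B3LYP-D3(BJ)/def2-SVP, and both levels use them; lower means further towards the negative; at 1.0 kcal/mol or less apart, two reaction energies are too close to call; a reaction energy is, for both members, the difference between the reactant and the product, each at its lowest located minimum, left-hand side subtracted from right-hand side; what is compared throughout is the electronic reaction energy in the gas phase.

The reaction energies at B3LYP/def2-SVP are -4.7 kcal/mol (the methoxymethyl member) and 2.1 kcal/mol (the 3-furyl member): the methoxymethyl member is lower in reaction energy by 6.8 kcal/mol.

Taken at B3LYP-D3(BJ)/def2-SVP, the reaction energy is -3.9 kcal/mol in the methoxymethyl member's case and 2.7 kcal/mol in the 3-furyl member's: the methoxymethyl member is lower in reaction energy by 6.6 kcal/mol.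

On paper, the 3-furyl member's reaction forwards and the methoxymethyl member's backwards add up to an exchange, whose energy is the 3-furyl member's reaction energy less the methoxymethyl member's.

The shifts from B3LYP/def2-SVP to B3LYP-D3(BJ)/def2-SVP are +0.8 kcal/mol (the methoxymethyl member) and +0.6 kcal/mol (the 3-furyl member); the difference reads +6.8 kcal/mol at B3LYP/def2-SVP and +6.6 kcal/mol at B3LYP-D3(BJ)/def2-SVP and so changes by 0.2 kcal/mol.

For this class the count runs over 350 pairs, which draw on 307 reactions: a reaction energy shifts by 0.6 kcal/mol in the median, a difference by 0.4 kcal/mol (sizes only); eight in ten differences change by 0.8 kcal/mol at most; a lower member is named at B3LYP/def2-SVP in 253 pairs; at B3LYP-D3(BJ)/def2-SVP that member stays lower in 238, gives way in none, and the call is too close in 15; that count includes this pair.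

If a further pair from the class is to be judged, carry the difference at B3LYP/def2-SVP over unchanged; eight times out of ten the difference at B3LYP-D3(BJ)/def2-SVP lies within 0.8 kcal/mol of that; the lower member stays the lower in 238 of 253 pairs that can be ranked; the 0.4 kcal/mol of a difference compares with 0.6 kcal/mol for a reaction energy on its own: larger, though not double; the counts compare one setting with the other and give no verdict on either level.

Carried over unchanged, this pair's difference would be off by 0.2 kcal/mol, within the 0.8 kcal/mol allowed; and the methoxymethyl member keeps the lower reaction energy from B3LYP/def2-SVP to B3LYP-D3(BJ)/def2-SVP.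

How often such an estimate holds was counted on some computed cases of the class; for further cases it may hold less often.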